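How much does it take to pull the carbonyl bridge out of this ketone? The step as drawn is `Fc1ccc([C:2]2=[C:6](Cl)[C@H:7]3CC[C@@H:3]2[C:9]3=[O:8])cc1>>[O+:8]#[C-:9].Fc1ccc([C:2]2=[CH:3]CC[CH:7]=[C:6]2Cl)cc1`. The step drawn here, read from left to right, is a cheletropic loss of carbon monoxide from a cyclic ketone to a diene.

Start with the left-hand structure. It is a bicyclic ketone with C3 and C7 as bridgeheads and three bridges between them: the carbonyl carbon C9 alone, a pair of methylene groups, and the double bond between C2 and C6. C2 carries the fluorophenyl group and C6 carries the chlorine. Two bonds break, C7-C9 and C3-C9, and C9 leaves with O8 as carbon monoxide. The ring left behind has six members. Within it, C2-C3 rises to a double bond, C7-C6 rises to a double bond, and C6-C2 drops to a single bond; outside it, C9-O8 rises to a triple bond.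

The two bridgeheads have different neighbours: C3 is bonded to the aryl-bearing C2, and C7 to the chlorine-bearing C6. Do the two bonds to C9 stretch to the same extent? Where between ketone and diene does the saddle point lie? Which bond carries more of the motion across it?

The starting structure has C7-C9 measuring 1.55 Å at the reactant end of the path and C3-C9 measuring 1.54 Å. The saddle point shows C7-C9 at 2.16 Å and C3-C9 at 2.05 Å at the transition state. By bond order is meant the Wiberg bond order in the IAO basis, by charge the IAO charge, at B3LYP-D3(BJ)/def2-SVP. On that scale, the bond order of C7-C9 at the transition state, 0.36, is smaller than that of C3-C9, 0.42. In terms of progress, C7-C9 stands at 61% of its change in bond order at the transition state, and C3-C9 stands at 54% of its change in bond order. The calculation assigns the pair a synchronicity of 0.94 at the transition state. Around the six-membered ring, the saddle point has a C7-C6 bond order of 1.39 at the transition state, a C2-C3 bond order of 1.33 and a C6-C2 bond order of 1.33. The departing carbonyl has a C9-O8 bond order of 2.23. What happens to the charge on the carbonyl carbon? It starts with a charge of 0.40 e on C9 at the reactant end of the path and stands at a charge of 0.19 e on C9 at the transition state. Along the path the bonds change in one stage, and the transition state is central. The optimised saddle point has a single imaginary frequency of 496i cm-1, and of the stretching of the two breaking bonds in the imaginary mode, C3-C9 makes up 62%.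

Now the cost of pulling the bridge out. Energies are given in electronic energy at ωB97M-V/def2-TZVP//B3LYP-D3(BJ)/def2-SVP in the gas phase and a barrier is counted from the reactant at its lowest located minimum, unless something else is named. The climb comes out as a 38.9 kcal/mol barrier at ωB97M-V/def2-TZVP//B3LYP-D3(BJ)/def2-SVP in the gas phase, in electronic energy, above the reactant at its lowest located minimum. Does a solvent change that picture? At B3LYP-D3(BJ)/def2-SVP, in electronic energy, the SMD (solvation model based on density) continuum model of acetonitrile in place of the gas phase raises the barrier, counted from the reactant at its lowest located minimum, by 2.3 kcal/mol. And where does the step end? The calculation closes it with a reaction energy of 9.3 kcal/mol at ωB97M-V/def2-TZVP//B3LYP-D3(BJ)/def2-SVP in the gas phase, in electronic energy, between the separate, relaxed molecules of the two sides.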